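Let me see what the forecaster had. It could see the structures, the bond that changes, the level, the medium and what was asked. It could see no number of the calculation. I write the step as drawn: `c1c2c(oc1-c1oc(nn1)-c1c[cH:4][cH:1][c:5](c1O)O)cc(cc2)[N+]([O-])=O.[C:7](F)(F)F>>C1(O)C(=C[CH:4][C@@H:1]([C:5]=1O)[C:7](F)(F)F)c1oc(nn1)-c1oc2cc([N+](=O)[O-])ccc2c1`. As drawn, the step is an attack of a small carbon radical at a ring carbon of a six-membered aromatic ring.

I read the drawing before anything else. The substrate has a six-membered ring with two neighbouring hydroxyl groups, and one of them is on C5. C1 carries a hydrogen and is bonded to C4 and C5. An oxadiazole is attached to the same ring, and a nitro group is attached to the distant benzofuran. One bond forms: C1-C7. In the drawn product C1 is bonded to C4, C5, C7 and one hydrogen.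

Now the forecaster's reasoning. The forecaster judged the trifluoromethyl radical to be reactive and electron-poor. The forecaster assumed the catechol ring would be a good partner. The forecaster expected the hydroxyl on C5 to push electron density toward C1. The forecaster thought polar charge transfer to the radical would be favourable. The oxadiazole and the nitro group should reduce the nucleophilicity of the ring, and the two hydroxyl groups should more than compensate. The spin of the adduct should spread into the heteroaryl system. The forecaster reasoned that the step would be clearly exergonic. The forecaster reasoned that the free energy barrier would come mainly from the entropy cost of joining two separated species. The forecaster pictured an early transition state with a long forming bond.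

I turn to the calculation. Barriers start from the separate molecules, as gas-phase free energy (Grimme's treatment of low modes, 298 K, 1 atm). Energies and coordinates were produced by OrbMol v2 (a neural network potential).

Energy comes next. The step comes with a -13.8 kcal/mol reaction energy between the isolated, relaxed molecules of the two sides. Now the height I want. The calculation gives a 14.2 kcal/mol barrier. The blind forecast of 10.0 kcal/mol for the barrier ended up 4.2 kcal/mol too low. The path started from one initial conformer.

Geometry now. I go to the two ring bonds at C1. The drawn product has both as single bonds. The computed lengths show a C4-C1 separation of 1.39 Å at the path's start and C1-C5 at 1.38 Å at the path's start. The other side of the step has C4-C1 at 1.50 Å in the path's last minimum and C1-C5 at 1.49 Å at the end of the path. Between those two pictures I place C4-C1 at 1.41 Å at the saddle and C1-C5 at 1.40 Å in the transition state.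

Now the new bond. The optimised structure shows a C1-C7 distance of 1.54 Å at the product end. I set beside that C1-C7 at 2.24 Å at the saddle. The forecast of 2.33 Å for C1-C7 was 0.09 Å too long. The potential aims to copy ωB97M-V with def2-TZVPD. A fit to DFT on steps of this kind raised the energy of the separated reactants by four tenths of a kcal/mol.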